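`CC(=O)O[C:3]1=[C:8](C)[CH2:1][O:7][C:6](=O)[CH2:4]1>>CC(=O)O[C:3]([C:8](C)=[CH2:1])=[CH2:4].O=[C:6]=[O:7]`

`C[C:8]1=[C:3](c2cccc([N+](=O)[O-])c2)[CH2:4][C:6](=O)[O:7][CH2:1]1>>C[C:8]([C:3](c1cccc([N+](=O)[O-])c1)=[CH2:4])=[CH2:1].O=[C:6]=[O:7]`

The pair shown is made of two reactions of a single class: each time, from left to right as drawn, a retro-hetero-Diels-Alder loss of carbon dioxide from a 3,6-dihydro-2-pyranone to a diene.

One group separates the two starting rings: the acetoxy member has an acetoxy group on C3, bound through its oxygen, and the 3-nitrophenyl member has a 3-nitrophenyl ring on C3, bound through a ring carbon. On the left-hand side of each reaction stands a single molecule, a six-membered ring made up of C1, O7, C6, C4, C3 and C8, with a carbonyl oxygen on C6 and a ring double bond between C3 and C8. On the right-hand side stand two molecules, an open-chain diene and carbon dioxide. Reading across, the C4-C6 bond and the C1-O7 bond are gone, and no new pair of atoms is joined. C4-C3 rises to a double bond, and so does C8-C1, while C3-C8 drops to a single bond. O7-C6 rises to a double bond, and C6 with its two oxygens is the carbon dioxide. The changed group stands on C3 on both sides, so it sits on an atom whose bonds change, at an inner carbon of the diene on the right. C3 is also next to C4, whose bond to C6 is gone, and C8 lies between C3 and C1. The nitro group stands further off, on the outer ring of the 3-nitrophenyl member.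

Right-hand side less left-hand side, taken between the separate, relaxed molecules of the two sides: that is either member's reaction energy; in the solvent model no structure is relaxed again: reactants and products stand as optimised in the gas phase; neither the kind of energy nor the level changes: each number is an electronic reaction energy at B3LYP-D3(BJ)/def2-SVP; lower means more negative or less positive, and a lower member is named only where the two differ by more than 1.0 kcal/mol. The acetoxy member's reaction energy in the gas phase amounts to 4.3 kcal/mol, the 3-nitrophenyl member's to 3.9 kcal/mol; neither is named as the lower, since 0.4 kcal/mol is too close to call. For the reaction energy in a conductor-like polarizable continuum model of acetonitrile the calculation returns 6.7 kcal/mol for the acetoxy member and 8.4 kcal/mol for the 3-nitrophenyl member; the difference comes to 1.7 kcal/mol, and the lower value belongs to the acetoxy member. On paper, the 3-nitrophenyl member's reaction forwards and the acetoxy member's backwards add up to an exchange, whose energy is the 3-nitrophenyl member's reaction energy less the acetoxy member's. The acetoxy member's reaction energy shifts by +2.4 kcal/mol between the gas phase and the conductor-like model of acetonitrile; the 3-nitrophenyl member's shifts by +4.5 kcal/mol; the difference was -0.4 kcal/mol and becomes +1.7 kcal/mol: a change of 2.1 kcal/mol. From 247 reactions of this class 300 pairs were formed and counted: one reaction energy shifts by 3.2 kcal/mol and a pair's difference by 0.5 kcal/mol (median sizes); in eight pairs out of ten the difference changes by 1.0 kcal/mol at most; ranking is possible in the gas phase for 215 pairs: in the conductor-like model of acetonitrile the ranking comes out the same in 198, opposite in 1, too close to call in 16; this pair is one of the pairs counted for the class. Given a further pair from this class, no correction is applied: the difference in the gas phase is taken over in the conductor-like model of acetonitrile, and eight times out of ten that misses by 1.0 kcal/mol or less; in 198 of the 215 ranked pairs the lower member stays the same; one reaction energy alone shifts by 3.2 kcal/mol in the median, at least double the 0.5 kcal/mol of a difference; the 1.0 kcal/mol reflects how the differences scatter, not how accurate the continuum model is. This pair's own difference changes by 2.1 kcal/mol between the two settings, outside the rule's 1.0 kcal/mol; no ranking can be given in the gas phase; in the conductor-like model of acetonitrile the acetoxy member is the lower.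

How often such an estimate holds was counted on some computed cases of the class; for further cases it may hold less often.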